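Two bonds form in `O=C1CC[N+:1](=[CH2:9])[N-:4]1.C[C:8]#[C:6]c1cc(F)cc(F)c1>>C[C:8]1=[C:6](c2cc(F)cc(F)c2)[CH2:9][N:1]2CCC(=O)[N:4]21`: C9-C6 and N4-C8. C9-N1 drops to a single bond, and C6-C8 goes from a triple bond to a double bond. As drawn, from left to right, this step is a 1,3-dipolar cycloaddition of an azomethine imine to an alkyne.

Trust the drawing only once it has been checked atom by atom. C9 is the methylene carbon, joined by its double bond to N1, and N1 carries the formal positive charge. N4 carries the formal negative charge; it is bonded to N1 on one side and to the carbonyl carbon of the ring on the other. In the other partner, `C[C:8]#[C:6]c1cc(F)cc(F)c1`, C6 bears the phenyl ring with its two fluorine atoms and C8 bears the methyl group. So the drawing sends C9 to the carbon with the phenyl ring and N4 to the carbon with the methyl group. The drawn product, `CC1=C(c2cc(F)cc(F)c2)CN2CCC(=O)N12`, has two five-membered rings that share one bond, and that shared bond joins the two nitrogen atoms.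

The drawing stops there. It names the atoms and the bonds; heights and distances have to come from a calculation. Unless something else is named, an energy here is an electronic energy at B3LYP-D3(BJ)/def2-SVP in the gas phase and a barrier is counted from the complex of the two partners. The bond orders are of Wiberg's kind, in the IAO basis. The path has a single stage.

Where does the transition state lie? The transition state comes at 36% of the stretch of the path in which the bonds change. How far apart are C9 and C6 there, and N4 and C8? 36% into the stretch of the path in which the bonds change, the electronic energy at B3LYP-D3(BJ)/def2-SVP in the gas phase stands at 17.1 kcal/mol above the complex of the two partners; C9-C6 is 2.18 Å long (bond order 0.33), N4-C8 is 2.25 Å long (0.27). How high is the barrier at each of the two levels computed? The calculation gives a barrier of 17.1 kcal/mol above the complex of the two partners, in electronic energy at B3LYP-D3(BJ)/def2-SVP in the gas phase. Beside it stands a barrier of 19.2 kcal/mol above the complex of the two partners, in electronic energy at ωB97M-V/def2-TZVP//B3LYP-D3(BJ)/def2-SVP in the gas phase. Is this transition state early or late, judged by the two forming bonds? The two forming bonds have made 29% of their change in bond order at the transition state, on average: by that measure (under 40% early, over 60% late) it is early; where it lies on the way, in per cent of the stretch, is another measure.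

Look now at the same two pairs of atoms on the far side of the saddle point: C9 with C6, and N4 with C8. What distances and bond orders do they have at the next point worth checking? 76% into the stretch of the path in which the bonds change, the electronic energy at B3LYP-D3(BJ)/def2-SVP in the gas phase stands at 11.5 kcal/mol below the complex of the two partners; C9-C6 is 1.61 Å long (bond order 0.91), N4-C8 is 1.77 Å long (0.79). The point at 76% of that stretch is not the path's end: its energy stands 38.4 kcal/mol above the minimum at the product end of the path. The step has a reaction energy of -49.9 kcal/mol between the minima at the two ends of the path, in electronic energy at B3LYP-D3(BJ)/def2-SVP in the gas phase.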